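The question: how high is the barrier of the step `C[N:2](C)Cc1ccco1.C[CH2:8][Cl:1]>>C[N+:2](C)(Cc1ccco1)[CH2:8]C.[Cl-:1]`, and how does the quoted number depend on the kind of energy and on the starting point of the count?

N2 carries two methyl groups and a methylene group that leads to a furan ring. C8 carries a methyl group, two hydrogens and Cl1. In this step N2-C8 forms and C8-Cl1 breaks. Both reactants are neutral as drawn, while the products are a cation with the formal positive charge on N2 and a chloride anion. The step drawn here, read from left to right, is a Menshutkin reaction (an amine with an alkyl halide).

The forecaster reasoned that the furan ring on its methylene arm should make N2 slightly less nucleophilic than the nitrogen of a trialkylamine. It expected the methyl group next to C8 to put the barrier somewhat above that of a methyl chloride electrophile. The forecaster assumed that a polar continuum would stabilise the separating charges at the transition state. The forecaster concluded that the products should lie below the neutral reactants by no large margin, since a carbon-chlorine bond would be traded for a carbon-nitrogen bond and charge separation should cost energy even with solvation.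

For the numbers, the level is ωB97M-V/def2-TZVP//B3LYP-D3(BJ)/ma-def2-SVP (with p functions on hydrogen) in a conductor-like polarizable continuum model of acetonitrile and the energies are given in electronic energy, unless something else is named; a barrier is counted from the separated molecules; the geometries were optimised in that medium too. The calculation finds a 15.8 kcal/mol barrier in electronic energy above the separated molecules at ωB97M-V/def2-TZVP//B3LYP-D3(BJ)/ma-def2-SVP (with p functions on hydrogen) in a conductor-like polarizable continuum model of acetonitrile. As to the height of this climb, the blind forecast of 24.0 kcal/mol for the barrier in electronic energy above the separated molecules at ωB97M-V/def2-TZVP//B3LYP-D3(BJ)/ma-def2-SVP (with p functions on hydrogen) in a conductor-like polarizable continuum model of acetonitrile came out 8.2 kcal/mol too high.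

The kinds of energy can now be taken in turn. Zero-point energy enters first, and the saddle point stands at a 16.6 kcal/mol barrier in electronic energy with zero-point energy above the separated molecules at ωB97M-V/def2-TZVP//B3LYP-D3(BJ)/ma-def2-SVP (with p functions on hydrogen) in a conductor-like polarizable continuum model of acetonitrile. The enthalpy count brings a 16.8 kcal/mol barrier in enthalpy above the separated molecules at ωB97M-V/def2-TZVP//B3LYP-D3(BJ)/ma-def2-SVP (with p functions on hydrogen) in a conductor-like polarizable continuum model of acetonitrile.

The free energy of activation is the free-energy difference between the saddle point and the starting state, the quantity that enters the rate constant of a step. For this step the free-energy count brings a 27.7 kcal/mol barrier in free energy (harmonic, 1 atm) above the separated molecules at ωB97M-V/def2-TZVP//B3LYP-D3(BJ)/ma-def2-SVP (with p functions on hydrogen) in a conductor-like polarizable continuum model of acetonitrile. The treatment of the low modes enters next, with a 28.7 kcal/mol barrier in free energy (low modes after Grimme, 1 atm) above the separated molecules at ωB97M-V/def2-TZVP//B3LYP-D3(BJ)/ma-def2-SVP (with p functions on hydrogen) in a conductor-like polarizable continuum model of acetonitrile. The standard state is the last setting, and the harmonic treatment comes to a 25.8 kcal/mol barrier in free energy (harmonic, 1 M) above the separated molecules at ωB97M-V/def2-TZVP//B3LYP-D3(BJ)/ma-def2-SVP (with p functions on hydrogen) in a conductor-like polarizable continuum model of acetonitrile. With the low modes treated after Grimme, the figure is a 26.8 kcal/mol barrier in free energy (low modes after Grimme, 1 M) above the separated molecules at ωB97M-V/def2-TZVP//B3LYP-D3(BJ)/ma-def2-SVP (with p functions on hydrogen) in a conductor-like polarizable continuum model of acetonitrile.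

The count can also start from the complex that the two partners form, where the saddle point stands at a 17.6 kcal/mol barrier in electronic energy above the complex of the two partners at ωB97M-V/def2-TZVP//B3LYP-D3(BJ)/ma-def2-SVP (with p functions on hydrogen) in a conductor-like polarizable continuum model of acetonitrile. From that same zero the free-energy count brings a 20.3 kcal/mol barrier in free energy (harmonic, 1 atm) above the complex of the two partners at ωB97M-V/def2-TZVP//B3LYP-D3(BJ)/ma-def2-SVP (with p functions on hydrogen) in a conductor-like polarizable continuum model of acetonitrile. The complex is a minimum of its own at the reactant end of the path, so the two zeros can be compared directly. Counted from the complex of the two partners the barrier in electronic energy at B3LYP-D3(BJ)/ma-def2-SVP (with p functions on hydrogen) in a conductor-like polarizable continuum model of acetonitrile is 2.7 kcal/mol higher than counted from the separated molecules. One caution: in a basis of this size each partner borrows the other's basis functions once the two are close, which lowers the complex and the transition state by a few kcal/mol against the separated molecules (basis-set superposition).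

The remaining question is where the step leads. The step shows a reaction energy in electronic energy between the minima at the two ends of the path at ωB97M-V/def2-TZVP//B3LYP-D3(BJ)/ma-def2-SVP (with p functions on hydrogen) in a conductor-like polarizable continuum model of acetonitrile that comes to -21.9 kcal/mol. The path also shows a reaction energy in electronic energy between the minima at the two ends of the path at B3LYP-D3(BJ)/ma-def2-SVP (with p functions on hydrogen) in a conductor-like polarizable continuum model of acetonitrile that comes to -26.9 kcal/mol. The two sides show a reaction energy in electronic energy between the separate, relaxed molecules of the two sides at ωB97M-V/def2-TZVP//B3LYP-D3(BJ)/ma-def2-SVP (with p functions on hydrogen) in a conductor-like polarizable continuum model of acetonitrile that comes to -16.9 kcal/mol. The blind forecast of -8.0 kcal/mol for the reaction energy in electronic energy between the separate, relaxed molecules of the two sides at ωB97M-V/def2-TZVP//B3LYP-D3(BJ)/ma-def2-SVP (with p functions on hydrogen) in a conductor-like polarizable continuum model of acetonitrile came out 8.9 kcal/mol too high.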